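In `O=[C:3]1[CH2:9][C:6](c2ccc(F)cc2)=[C:7](C(F)(F)F)[CH2:2][O:8]1>>O=[C:3]=[O:8].Fc1ccc([C:6](=[CH2:9])[C:7](C(F)(F)F)=[CH2:2])cc1` two bonds have to break, C9-C3 and C2-O8, and both lie in the ring of the left-hand structure. No connection forms between atoms that were apart, so all other changes are changes of bond order. The ring has six atoms as drawn: C3, C9, C6, C7, C2 and O8. A carbonyl oxygen stands on C3, the fluorophenyl group on C6 and the trifluoromethyl group on C7. C9-C6 rises to a double bond, and so does C7-C2. O8-C3 also rises to a double bond, while C6-C7 drops to a single bond. C3 and O8 leave with the carbonyl oxygen as carbon dioxide. C9, C6, C7 and C2 remain as a chain of four carbons that carries both substituents and ends in two methylene groups.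

The step drawn here, read from left to right, is a retro-hetero-Diels-Alder loss of carbon dioxide from a 3,6-dihydro-2-pyranone to a diene.

The saddle point of this step and the minima on both sides were optimised at B3LYP-D3(BJ)/def2-SVP, and the two other levels are single points on those geometries. How high is the barrier at the level of the geometry? What barrier does each of the two other levels give for the same saddle point? What reaction energy belongs to each level, and by how much does each single-point barrier differ from the first one?

The level is B3LYP-D3(BJ)/def2-SVP in the gas phase and the energies are given in electronic energy, unless something else is named; a barrier is counted from the reactant at its lowest located minimum. On its way to carbon dioxide and the diene, the ring faces a barrier in electronic energy above the reactant at its lowest located minimum at B3LYP-D3(BJ)/def2-SVP in the gas phase that comes to 37.7 kcal/mol. A first single point gives a barrier in electronic energy above the reactant at its lowest located minimum at M06-2X/def2-TZVP//B3LYP-D3(BJ)/def2-SVP in the gas phase that comes to 45.2 kcal/mol. A second single point gives a barrier in electronic energy above the reactant at its lowest located minimum at PBE0-D3(BJ)/def2-TZVP//B3LYP-D3(BJ)/def2-SVP in the gas phase that comes to 40.9 kcal/mol.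

Now the two sides of the equation, the ring on the left and the two separated molecules on the right. The geometry's own level has a reaction energy in electronic energy between the separate, relaxed molecules of the two sides at B3LYP-D3(BJ)/def2-SVP in the gas phase that comes to 3.2 kcal/mol. The first single point gives a reaction energy in electronic energy between the separate, relaxed molecules of the two sides at M06-2X/def2-TZVP//B3LYP-D3(BJ)/def2-SVP in the gas phase that comes to 0.7 kcal/mol. The second gives a reaction energy in electronic energy between the separate, relaxed molecules of the two sides at PBE0-D3(BJ)/def2-TZVP//B3LYP-D3(BJ)/def2-SVP in the gas phase that comes to 4.5 kcal/mol.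

The last question returns to the barrier, one single point at a time. Set against B3LYP-D3(BJ)/def2-SVP, M06-2X/def2-TZVP//B3LYP-D3(BJ)/def2-SVP raises the barrier, counted from the reactant at its lowest located minimum, by 7.5 kcal/mol, both in electronic energy in the gas phase. Set against B3LYP-D3(BJ)/def2-SVP, PBE0-D3(BJ)/def2-TZVP//B3LYP-D3(BJ)/def2-SVP raises the barrier, counted from the reactant at its lowest located minimum, by 3.2 kcal/mol, both in electronic energy in the gas phase.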